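Read from the drawn structures, the diene `[CH2:5]=[CH:7][C:3](=[CH2:2])F` carries a fluorine on C3, one of its two inner carbons, while C7 next to it bears only hydrogen; the termini C2 and C5 are both methylene ends. The partner `C[C:9]1=[CH:4]CCC1=O` is a five-membered ring ketone whose ring double bond joins C9 and C4. C9 carries a methyl group and stands next to the carbonyl carbon, whereas C4 bears a hydrogen and is linked to a ring methylene. With labels the step is `F[C:3]([CH:7]=[CH2:5])=[CH2:2].C[C:9]1=[CH:4]CCC1=O>>C[C@@:9]12C(=O)CC[C@@H:4]1[CH2:2][C:3](F)=[CH:7][CH2:5]2`.

Two new bonds appear in the product: C5-C9 forms and C2-C4 forms. C7-C3 rises to a double bond. C5-C7, C3-C2 and C9-C4 each drop to a single bond. At the saddle point the reacting atoms form a ring of six atoms, and the approach is endo. The saddle point and the minima on both sides were optimised at B3LYP-D3(BJ)/def2-SVP in the gas phase; each of the other levels enters as a single point on those structures.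

How high is the barrier of this step at the geometry's own level, and what does each of the other levels assign to it? As a convention, energies are given in electronic energy at B3LYP-D3(BJ)/def2-SVP in the gas phase, unless something else is named, and a barrier is counted from the separated molecules. For this cycloaddition, with the saddle point and the minima on both sides kept as optimised at B3LYP-D3(BJ)/def2-SVP, the barrier in electronic energy above the separated molecules in the gas phase comes to 14.9 kcal/mol at B3LYP-D3(BJ)/def2-SVP, 19.1 kcal/mol at M06-2X/6-311+G(d,p), 16.6 kcal/mol at PBE0-D3(BJ)/def2-TZVP and 18.6 kcal/mol at ωB97X-D/def2-SVP.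

What do these levels give for the energy of the reaction as a whole? The optimisation level yields a -38.3 kcal/mol reaction energy in electronic energy between the separate, relaxed molecules of the two sides at B3LYP-D3(BJ)/def2-SVP in the gas phase. Next stands a -40.5 kcal/mol reaction energy in electronic energy between the separate, relaxed molecules of the two sides at M06-2X/6-311+G(d,p)//B3LYP-D3(BJ)/def2-SVP in the gas phase. The third level returns a -41.6 kcal/mol reaction energy in electronic energy between the separate, relaxed molecules of the two sides at PBE0-D3(BJ)/def2-TZVP//B3LYP-D3(BJ)/def2-SVP in the gas phase. The fourth entry is a -46.8 kcal/mol reaction energy in electronic energy between the separate, relaxed molecules of the two sides at ωB97X-D/def2-SVP//B3LYP-D3(BJ)/def2-SVP in the gas phase.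

How far does each barrier stand from that of the optimisation level? Set against B3LYP-D3(BJ)/def2-SVP, M06-2X/6-311+G(d,p)//B3LYP-D3(BJ)/def2-SVP raises the barrier, counted from the separated molecules, by 4.2 kcal/mol, both in electronic energy in the gas phase. Set against B3LYP-D3(BJ)/def2-SVP, PBE0-D3(BJ)/def2-TZVP//B3LYP-D3(BJ)/def2-SVP raises the barrier, counted from the separated molecules, by 1.7 kcal/mol, both in electronic energy in the gas phase. Set against B3LYP-D3(BJ)/def2-SVP, ωB97X-D/def2-SVP//B3LYP-D3(BJ)/def2-SVP raises the barrier, counted from the separated molecules, by 3.6 kcal/mol, both in electronic energy in the gas phase.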